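Question: how does the hydrogen shift with ring closure in `[H]/N=C(/N=C)C(C)=C(N)N` run along its path, where does its transition state lie, and how high is the barrier?

Start from the structure with labels, `[H]/N=C(/[N:8]=[CH2:6])[C:7](C)=[C:5](N)[NH2:1]`. C7 bears a methyl group and is doubly bonded to C5. C5 carries two amino groups, and one of them is N1 with the hydrogen H1. C7 is also joined to an amidine-type carbon that carries an imino group and the nitrogen N8. N8 in turn is doubly bonded to the methylene end C6. In the product `[H]/N=C1/[N:8]([CH3:6])[C:7]1(C)/[C:5](N)=[N:1]/[H]` the former H1 sits on C6, which has become a methyl group on N8. The list of changes can be read off the two drawings. The bond C6-H1 forms, C7-N8 forms, and N1-H1 breaks. C5-N1 rises to a double bond, C5-C7 drops to a single bond, and C6-N8 drops to a single bond. C7, N8 and the carbon between them make up a ring of three atoms in the product. The reacting atoms N1, H1, C6, N8, C7 and C5 form a ring of six atoms in the transition state.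

What would one expect from these structures alone? The forecaster pictured a single continuous motion in which the hydrogen transfer and the ring closure would share one transition state. The forecaster reasoned that the lone pair on N1 pushes the hydrogen transfer along, so N1-H1 should change before C7-N8. It thought that closing the small ring is the costly part of the step. The transition state should then resemble the product and lie late on the path. The forecaster judged the cyclic arrangement tight and awkward, and it expected the push from N1 to moderate the resulting barrier somewhat.

Now follow the path. For the numbers, energies are given in electronic energy at B3LYP-D3(BJ)/def2-SVP in the gas phase, unless something else is named, and a barrier is counted from the minimum at the reactant end of the path; in addition, the bond orders are of Wiberg's kind, in the IAO basis and the charges are IAO charges. Look at the start of the stretch for the distances from H1 to its two partners and from C7 to N8: 2% into the stretch of the path in which the bonds change, the electronic energy at B3LYP-D3(BJ)/def2-SVP in the gas phase stands at 19.1 kcal/mol above the minimum at the reactant end of the path; C6-H1 is 1.94 Å long (bond order 0.04), C7-N8 is 2.23 Å long (0.07), N1-H1 is 1.01 Å long (0.86). The next place to look is just past the top, with the same three contacts in view: 50% into that stretch the energy stands at 44.2 kcal/mol; C6-H1 is 1.21 Å long (bond order 0.66), C7-N8 is 2.03 Å long (0.50), N1-H1 is 1.52 Å long (0.25).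

Where does the top itself stand? In the calculation the transition state comes at 45% of the stretch of the path in which the bonds change. On the position: the blind forecast that the transition state would be late does not hold: judged by how far the bond changes have come, the transition state is central. For the two bonds to H1 the calculation finds that N1-H1 and C6-H1 are about equally far along at the transition state. On the sequence: the blind forecast that N1-H1 would change before C7-N8 along the path has the numbers leaning in its favour: they put N1-H1 ahead, though not by enough on every measure for a firm call. On the shape of the path: the forecast that the path would run in one stage holds: the path runs in one stage.

How high is the climb? The calculation gives a barrier of 45.3 kcal/mol in electronic energy above the minimum at the reactant end of the path at B3LYP-D3(BJ)/def2-SVP in the gas phase. Single-point energies on the same geometries give a barrier of 51.1 kcal/mol in electronic energy above the minimum at the reactant end of the path at ωB97M-V/def2-TZVP//B3LYP-D3(BJ)/def2-SVP in the gas phase. On the height: the blind forecast of 38.0 kcal/mol for the barrier in electronic energy above the minimum at the reactant end of the path at B3LYP-D3(BJ)/def2-SVP in the gas phase came out 7.3 kcal/mol too low.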